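Bonds to sort out in `Fc1cc(F)cc(/[CH:1]=[CH:7]/[CH2:8][SiH3:3])c1>>Fc1cc(F)cc([C@H:1]([CH:7]=[CH2:8])[SiH3:3])c1`: Si3-C1 forms and Si3-C8 breaks. The step drawn here, read from left to right, is a 1,3-silyl shift of an allylsilane.

Read the drawing atom by atom. The silyl group starts on C8, a methylene carbon joined to C7, and C7 is double-bonded to C1. C1 carries one hydrogen and the aromatic ring, which has a fluorine on each of its two meta positions. On the right-hand side, C1 holds silicon, the ring and one hydrogen, and the chain ends in a terminal vinyl group. So C7-C1 drops to a single bond and C8-C7 rises to a double bond, and the silicon has travelled from one end of the three-carbon unit to the other. The ring stays as drawn on both sides.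

A note for everything below: the charges are IAO charges and the bond orders are of Wiberg's kind, in the IAO basis, at B3LYP-D3(BJ)/def2-SVP.

Open questions for me. Does silicon let go of C8 before it takes hold of C1, or do both bonds change in step? How far has each bond come at the saddle point, and where does that point lie between reactant and product? Does charge shift among Si3, C8 and C1 on the way? How high is the climb, and where does the step end?

Lengths come first. Silicon starts with Si3-C8 measuring 1.91 Å at the reactant end of the path and finishes with Si3-C1 measuring 1.92 Å at the product end of the path. In between, the optimised structure has 2.35 Å for Si3-C1 and 2.42 Å for Si3-C8 at the transition state. The bond orders in that structure give Si3-C1 with a bond order of 0.24 and Si3-C8 with a bond order of 0.21. Put as progress, Si3-C1 stands at 25% of its change in bond order, and Si3-C8 stands at 79% of its change in bond order. As for the sequence, along the path Si3-C1 lags behind Si3-C8. Along the carbon chain, the transition state has C8-C7 with a bond order of 1.34 at the transition state and C7-C1 with a bond order of 1.21. The two forming and breaking bonds have made 52% of their change in bond order on average, and the same structure shows a synchronicity of 0.49 at the transition state. The saddle point is central, and the path runs in one stage.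

Now the charge question. Silicon carries a charge of 0.64 e on Si3 at the reactant end of the path and then a charge of 0.74 e on Si3 at the transition state. The carbon it leaves has a charge of -0.51 e on C8 at the reactant end of the path and then a charge of -0.40 e on C8 at the transition state. The carbon it reaches has a charge of -0.15 e on C1 at the reactant end of the path and then a charge of -0.27 e on C1 at the transition state.

That leaves the energy. Unless something else is named, an energy here is an electronic energy at ωB97M-V/def2-TZVP on geometries from B3LYP-D3(BJ)/def2-SVP in the gas phase, and a barrier is counted from the reactant at its lowest located minimum. The calculation gives a barrier in electronic energy above the reactant at its lowest located minimum at ωB97M-V/def2-TZVP//B3LYP-D3(BJ)/def2-SVP in the gas phase that comes to 46.7 kcal/mol. The computed step closes with a reaction energy of 4.5 kcal/mol in electronic energy between the separate, relaxed molecules of the two sides at ωB97M-V/def2-TZVP//B3LYP-D3(BJ)/def2-SVP in the gas phase.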